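As drawn, the dipole `[O-:6][N+:8]#[C:3]c1ccccc1F` carries its aryl ring on C3, with a fluorine on the ring carbon next to the point of attachment; C3 is triply bonded to the positively charged N8, which bears the negatively charged O6. The alkene `[CH2:1]=[C:4](C)C` has two methyl groups on C4 and an unsubstituted methylene end at C1. In the product `C[C:4]1(C)[CH2:1][O:6][N:8]=[C:3]1c1ccccc1F` C3-C4 forms and O6-C1 forms, so a ring closes. The reacting atoms form a ring of five atoms at the transition state. The drawn structures also show that C3-N8 drops to a double bond and C4-C1 drops to a single bond.

From the structures one would expect a strongly energy-releasing addition. The forecaster reasoned that two new sigma bonds replace two pi bonds, and it reasoned that the five-membered ring costs nothing extra. It thought that the loss of conjugation in the aryl-substituted dipole should take away a small part of this release, and that the paired methyl groups in the product ring should do likewise. For the barrier, the forecaster argued that additions of such a dipole to simple alkenes should pass over a low saddle point. It expected the aryl group to assist the addition slightly, and it expected the two methyl groups at C4 to push the value somewhat upward.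

Any energy needs its convention named: the level is ωB97M-V/def2-TZVP//B3LYP-D3(BJ)/def2-SVP in the gas phase and the energies are given in electronic energy, unless something else is named; a barrier is counted from the separated molecules. For the climb to the saddle point the calculation gives a barrier of 17.0 kcal/mol in electronic energy above the separated molecules at ωB97M-V/def2-TZVP//B3LYP-D3(BJ)/def2-SVP in the gas phase. On this quantity, the blind forecast of 11.0 kcal/mol for the barrier in electronic energy above the separated molecules at ωB97M-V/def2-TZVP//B3LYP-D3(BJ)/def2-SVP in the gas phase lies 6.0 kcal/mol under the calculated value. The product side is reached with a -45.9 kcal/mol reaction energy in electronic energy between the separate, relaxed molecules of the two sides at ωB97M-V/def2-TZVP//B3LYP-D3(BJ)/def2-SVP in the gas phase. The blind forecast of -45.0 kcal/mol for the reaction energy in electronic energy between the separate, relaxed molecules of the two sides at ωB97M-V/def2-TZVP//B3LYP-D3(BJ)/def2-SVP in the gas phase lies 0.9 kcal/mol over the calculated value and counts as a hit.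

The same saddle point can be quoted with other numbers once the level of theory is varied: on the geometries optimised at B3LYP-D3(BJ)/def2-SVP, the saddle point's and those of the minima on both sides, the barrier in electronic energy above the separated molecules in the gas phase comes to 12.8 kcal/mol at B3LYP-D3(BJ)/def2-SVP, 20.0 kcal/mol at B3LYP/6-31G(d), 15.8 kcal/mol at B3LYP-D3(BJ)/def2-TZVP, 13.2 kcal/mol at PBE0-D3(BJ)/def2-SVP and 17.0 kcal/mol at ωB97M-V/def2-TZVP. Set against the level of the geometry itself, three shifts can be stated. In electronic energy in the gas phase, the change from B3LYP-D3(BJ)/def2-SVP to B3LYP/6-31G(d)//B3LYP-D3(BJ)/def2-SVP raises the barrier, counted from the separated molecules, by 7.3 kcal/mol. In electronic energy in the gas phase, the change from B3LYP-D3(BJ)/def2-SVP to B3LYP-D3(BJ)/def2-TZVP//B3LYP-D3(BJ)/def2-SVP raises the barrier, counted from the separated molecules, by 3.0 kcal/mol. In electronic energy in the gas phase, the change from B3LYP-D3(BJ)/def2-SVP to PBE0-D3(BJ)/def2-SVP//B3LYP-D3(BJ)/def2-SVP moves the barrier, counted from the separated molecules, by 0.4 kcal/mol, which counts as about the same.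

The medium is the remaining variable examined for this case, with two continuum treatments for each of two solvents. For acetonitrile, going from the gas phase to a conductor-like polarizable continuum model of acetonitrile at B3LYP-D3(BJ)/def2-SVP, in electronic energy, moves the barrier, counted from the separated molecules, by 0.9 kcal/mol, which counts as about the same. Going from the gas phase to the SMD (solvation model based on density) continuum model of acetonitrile at B3LYP-D3(BJ)/def2-SVP, in electronic energy, raises the barrier, counted from the separated molecules, by 1.1 kcal/mol. Turning to toluene, going from the gas phase to a conductor-like polarizable continuum model of toluene at B3LYP-D3(BJ)/def2-SVP, in electronic energy, moves the barrier, counted from the separated molecules, by 0.5 kcal/mol, which counts as about the same. Going from the gas phase to the SMD (solvation model based on density) continuum model of toluene at B3LYP-D3(BJ)/def2-SVP, in electronic energy, raises the barrier, counted from the separated molecules, by 1.5 kcal/mol.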